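The forecaster could see the drawn structures and the list of bonds that change, and it could see no number of the calculation. The reaction as drawn is `N[C:7](N)=[N:1]O.C[N:5](C)[CH3:4]>>C[N:5](C)[C:7](N)(N)[N:1](O)[CH3:4]`. Partner A is `N[C:7](N)=[N:1]O`, which bears N1 and C7, and partner B is `C[N:5](C)[CH3:4]`, which bears C4 and N5.

What must happen can be read off the drawing. N5-C7 forms, C4-N1 forms, C4-N5 breaks, and C7-N1 drops to a single bond. The methyl group C4 thus passes from N5 to N1 while N5 joins C7, and the reacting atoms form a ring of four atoms at the transition state.

What should such a step cost? The forecaster reasoned that a methyl group moving inside a ring of four atoms would suffer from poor orbital overlap. It thought that no proton was there to relay. The forecaster argued that the two amino groups on C7 would lose their delocalization once C7 became saturated. It concluded that the step should be uphill and that the climb should be costly.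

Where should the transition state lie, and what should it look like? The forecaster reasoned that an uphill, four-center process should have a late transition state. It expected N5-C7 to be fairly short there, and it expected C4-N5 to be clearly stretched but still partly intact. It pictured the two distances as alike.

What does the optimised saddle point look like? It carries a single imaginary frequency of 537i cm-1, and the path runs in one stage.

Take the bond that joins the two partners. For reference, the finished bond stands at N5-C7 at 1.46 Å at the product end of the path. The optimised structure has N5-C7 at 1.52 Å at the transition state, and the forecast of 1.95 Å for N5-C7 is 0.43 Å longer than the calculated value.

Now the bond that breaks. The methyl group starts out with C4-N5 at 1.45 Å at the reactant end of the path. In the calculation the saddle point has C4-N5 at 1.97 Å at the transition state, and the forecast of 2.05 Å for C4-N5 is 0.08 Å longer than the calculated value and counts as a hit. The N5-C7 and C4-N5 distances, however, differ more than the forecaster pictured.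

That leaves the bond that the methyl group makes to its new nitrogen. Here C4-N1 at the transition state, 2.25 Å, is longer than C4-N5, 1.97 Å. The finished bond stands at C4-N1 at 1.45 Å at the product end of the path.

How far has each bond come? Charges are IAO charges and bond orders are Wiberg bond orders in the IAO basis, at B3LYP-D3(BJ)/def2-SVP. The structure shows an N5-C7 bond order of 0.85 at the transition state, a C4-N1 bond order of 0.38 and a C4-N5 bond order of 0.49. The bond that was drawn double has a C7-N1 bond order of 1.04. N5-C7 has covered 88% of the way to its product bond order. C4-N5 has covered 52% of the way to its product bond order. C4-N1 has covered 38% of the way to its product bond order. The three forming and breaking bonds have made 59% of their change in bond order on average, with a synchronicity of 0.76 at the transition state. On the position of this structure along the path, the blind forecast that the transition state would be late does not hold: this is a central transition state.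

What moves in the imaginary mode? Of the stretching of the three forming and breaking bonds in the imaginary mode, C4-N5 makes up 73%. Of the stretching of the three forming and breaking bonds in the imaginary mode, C4-N1 makes up 23%. Of the stretching of the three forming and breaking bonds in the imaginary mode, N5-C7 makes up 4%.

And the charge between the partners? Partner B has given up 0.30 e of charge at the transition state, and partner A has taken up 0.30 e of charge at the transition state.

How high is the climb? The level is ωB97M-V/def2-TZVP//B3LYP-D3(BJ)/def2-SVP in the gas phase and the energies are given in electronic energy, unless something else is named; a barrier is counted from the complex of the two partners. The step carries a 7.6 kcal/mol reaction energy in electronic energy between the minima at the two ends of the path at ωB97M-V/def2-TZVP//B3LYP-D3(BJ)/def2-SVP in the gas phase. Keeping the structures of the saddle point and of the minima on both sides as B3LYP-D3(BJ)/def2-SVP gave them, the barrier in electronic energy above the complex of the two partners in the gas phase is 91.0 kcal/mol at B3LYP-D3(BJ)/def2-SVP, 92.1 kcal/mol at M06-2X/def2-TZVP and 90.7 kcal/mol at ωB97M-V/def2-TZVP. The blind forecast of 58.0 kcal/mol for the barrier in electronic energy above the complex of the two partners at ωB97M-V/def2-TZVP//B3LYP-D3(BJ)/def2-SVP in the gas phase lies 32.7 kcal/mol under the calculated value.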